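I start with what is drawn. The reactant is `C[C@](O)(C#N)[CH2:9][NH2:4]`. C9 is a methylene carbon. It carries H9 and the amino nitrogen N4, and N4 carries H4. Next to C9 sits a quaternary carbon with a methyl group, a hydroxyl group and a cyano group. None of these three groups appears among the reacting atoms.

Now the products: `[H]/[N:4]=[CH:9]/[C@@](C)(O)C#N` and `[H][H]`. I read off the changes. C9-H9 breaks. N4-H4 breaks. H9-H4 forms. C9-N4 rises to a double bond. The four reacting atoms H4, N4, C9 and H9 close a ring of four atoms at the transition state.

What would someone say from the structures alone? The forecaster reasoned that two bonds to hydrogen must be given up inside a four-membered arrangement, and it reasoned that only a nascent bond between the hydrogens and a partial pi bond would pay for them. The forecaster thought the three groups on the neighbouring carbon would matter little for the barrier. The barrier was expected to lie in the range that the forecaster assumed for loss of dihydrogen from amines. On sequence, the forecaster argued that the bond from nitrogen to hydrogen should stretch more easily. It reasoned that H4 would leave nitrogen and begin the new bond to H9 before the bond from C9 to H9 gave way. The forecaster pictured both hydrogens midway at the saddle point, so the transition state was expected to be central. The forecaster thought there would be one saddle with no shoulder, so the path should run in one stage.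

I need conventions before I walk the path. For the energies, barriers are counted from the minimum at the reactant end of the path; unless something else is named they are given in electronic energy, in the gas phase, at B3LYP-D3(BJ)/def2-SVP. For the electronic bookkeeping, the charges are IAO charges and the bond orders are of Wiberg's kind, in the IAO basis.

I go to the top of the path and look at all three bonds to hydrogen. The calculation gives this much for the four-membered ring: at 44% of the stretch of the path in which the bonds change the electronic energy at B3LYP-D3(BJ)/def2-SVP in the gas phase is 105.6 kcal/mol above the minimum at the reactant end of the path, with H9-H4 at 1.03 Å (bond order 0.23), C9-H9 at 1.49 Å (0.35), N4-H4 at 1.50 Å (0.17). Where does the saddle point lie? By the calculation, the transition state comes at 44% of the stretch of the path in which the bonds change. On the position: the blind forecast that the transition state would be central holds: judged by how far the bond changes have come, the transition state is central.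

How high is it, then? For the step the calculation gives a barrier of 105.6 kcal/mol in electronic energy above the minimum at the reactant end of the path at B3LYP-D3(BJ)/def2-SVP in the gas phase. A second functional on the same geometry gives a barrier of 107.9 kcal/mol in electronic energy above the minimum at the reactant end of the path at ωB97M-V/def2-TZVP//B3LYP-D3(BJ)/def2-SVP in the gas phase. On the height: the blind forecast of 78.0 kcal/mol for the barrier in electronic energy above the minimum at the reactant end of the path at B3LYP-D3(BJ)/def2-SVP in the gas phase came out 27.6 kcal/mol too low.

Next I ask how the three bonds compare at the top. By the bond orders, at the transition state, H9-H4 is less advanced than C9-H9. Likewise, N4-H4 is further along than H9-H4 at the transition state. On the sequence along the path: the blind forecast that H9-H4 would change before C9-H9 along the path has the numbers leaning against it: the bond orders put C9-H9 ahead, though the lead is not wide enough on every measure for a firm call.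

I move on to the product side. There I look at the distance between the two hydrogens and at what still ties them to C9 and N4. The calculation shows that at 76% of the stretch of the path in which the bonds change the electronic energy at B3LYP-D3(BJ)/def2-SVP in the gas phase is 81.8 kcal/mol above the minimum at the reactant end of the path, with H9-H4 at 0.78 Å (bond order 0.71), C9-H9 at 1.75 Å (0.06), N4-H4 at 1.86 Å (0.00).

What remains is the shape of the whole path. On that: the blind forecast that the path would run in one stage holds: the path has a single stage.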